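Look at the reacting atoms in `CCO[C:7](=O)[O:4]/[CH:6]=[CH:3]\[CH:2]=[N:9]\C>>CCO[C:7](=O)[N:9](C)/[CH:2]=[CH:3]\[CH:6]=[O:4]`: on the left side, O4 carries an ethoxycarbonyl group, whose carbonyl carbon is C7, and N9 carries a methyl group. The step drawn here, read from left to right, is a 1,5-shift of an acyl group from oxygen to nitrogen. What is each molecule? The reactant is a carbonate: C7 holds an ethoxy group, a carbonyl oxygen and O4, and O4 is bonded to C6. The chain C6, C3, C2 has a double bond between C6 and C3, and C2 is double-bonded to N9, an imine. The product is a carbamate: N9 is bonded to C7, to its methyl group and to C2, and C6 is the carbon of an aldehyde, double-bonded to O4. Which bonds are new, and which are gone? N9-C7 forms and O4-C7 breaks. And along the chain? C2-C3 rises to a double bond, C6-O4 rises to a double bond, N9-C2 drops to a single bond and C3-C6 drops to a single bond. What else sits at these atoms? C2 and C6 each carry one hydrogen, and C3 carries one as well. Each reaction energy is taken between the reactant and the product, each at its lowest located minimum; the energies are electronic, in the gas phase; the geometries come from B3LYP-D3(BJ)/def2-SVP and stay the same at both levels. From B3LYP-D3(BJ)/def2-SVP to B3LYP-D3(BJ)/def2-TZVP this step's reaction energy goes from -12.3 kcal/mol to -9.6 kcal/mol, a shift of +2.7 kcal/mol. Over 156 counted steps of this class, the median shift is +1.5 kcal/mol and eight of ten fall between +0.6 kcal/mol and +2.4 kcal/mol; this step is among those counted and lies over that span. For a further step of this class, add 1.5 kcal/mol to the value at B3LYP-D3(BJ)/def2-SVP, and the result estimates that step's reaction energy at B3LYP-D3(BJ)/def2-TZVP, give or take 0.9 kcal/mol, that span's farthest reach from its median; that margin is on the change of level alone. On this step: -12.3 kcal/mol plus 1.5 kcal/mol gives -10.8 kcal/mol; at B3LYP-D3(BJ)/def2-TZVP the calculation gives -9.6 kcal/mol, 1.2 kcal/mol away, outside the margin.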